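In `COc1cc[c:7]([O:5]/[C:9](C(F)(F)F)=[N:4]/C)cc1>>COc1cc[c:7]([N:4](C)[C:9](C(F)(F)F)=[O:5])cc1`, a benzene ring sits on O5 through C7, a trifluoromethyl group on C9 and a methyl group on N4. The step drawn here, read from left to right, is a Chapman rearrangement. The molecule on the left is an aryl imidate: C9 carries a double bond to N4 and a single bond to O5, and O5 links C9 to the ring carbon C7. The ring bears a methoxy group on the carbon para to C7. C7 bears no hydrogen, and each of its two ring neighbours bears one. The three neighbours of C9 are O5, N4 and the carbon of the trifluoromethyl group, and C9 bears no hydrogen either. The molecule on the right is an amide: N4 is bonded to C7, to C9 and to the methyl carbon, and C9 is a carbonyl carbon. Between the two structures, the new bond C7-N4 forms and C7-O5 breaks. O5-C9 rises to a double bond, and C9-N4 drops to a single bond. O5 and N4 are both attached to C9 on each side of the arrow, so C7 is bonded to one of them on the left and to the other on the right. Neither structure carries a formal charge. The barriers told here are electronic energies, all at B3LYP-D3(BJ)/def2-SVP; a solvent model enters by single points alone, on the geometries optimised in the gas phase; the zero of every barrier is the reactant at its lowest located minimum. From the gas phase to a conductor-like polarizable continuum model of toluene this step's barrier goes from 45.8 kcal/mol to 44.8 kcal/mol; that makes a shift of -1.0 kcal/mol. Looking at all 151 counted steps of this class, a median shift of -1.1 kcal/mol is found, and a span of -1.9 kcal/mol to -0.6 kcal/mol for eight of ten; this step is one of the counted; it lies within that span. Turning to a further step of this class, the class's rule gives that step's barrier in the conductor-like model of toluene as the one in the gas phase less 1.1 kcal/mol, plus or minus 0.8 kcal/mol (so far does the span reach from its median); the margin takes up the spread of the shift: how near a continuum model comes to a real solvent is another matter; with 0.8 kcal/mol of margin on 1.1 kcal/mol, eight cases of ten share the sign of the shift, while its size runs from -1.9 kcal/mol to -0.6 kcal/mol. For the step at hand, 45.8 kcal/mol less 1.1 kcal/mol gives 44.7 kcal/mol, beside 44.8 kcal/mol computed in the conductor-like model of toluene, a distance of 0.1 kcal/mol, inside the margin; the barrier in the gas phase, left as it is, lies 1.0 kcal/mol from the value computed in the conductor-like model of toluene.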